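`[H]/[O+:1]=[C-:6]/[CH:9](O)[CH:5]=O`

A hydrogen, a hydroxyl group and a formyl group sit on C9 in `[H]/[O+:1]=[C-:6]/[CH:9](O)[CH:5]=O>>O=[CH:5]/[C:6]([OH:1])=[CH:9]/O`, and its neighbour C6 carries a formal negative charge and is double-bonded to O1, which bears a hydrogen and a formal positive charge. The bonds that change in this step: a carbon-carbon bond forms, a carbon-carbon bond breaks, a carbon-carbon single bond becomes a double bond and a carbon-oxygen double bond becomes a single bond; the members of its class, steps that start from one molecule, drawn from a public data set and recomputed here, share this pattern. The sorting looks at the changing bonds and at which of them share an atom, at nothing beyond in the molecule; the members hold up to 10 non-hydrogen atoms.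

What is the reactant? It is an open chain of three carbons, C6, C9 and C5, with no ring anywhere. C6 is its end atom and has two neighbours, O1 and C9. C5 is the aldehyde carbon at the other end, with a hydrogen and a double-bonded oxygen. The two formal charges stand on adjacent atoms and cancel, leaving a neutral molecule.

Which labelled bonds change? C9-C5 breaks and C6-C5 forms, which carries the formyl group from C9 to C6. C6-O1 drops to a single bond, and C9-C6 rises to a double bond.

What shape do the reacting atoms take at the saddle point? There C5, C6 and C9 form a ring of three atoms, and O1 lies outside it.

What is new in the product? C6 now bears the formyl group and the hydroxyl group of O1, C9 bears a hydrogen and a hydroxyl group across the new double bond, and the formal charges are gone.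

The geometries come from B3LYP-D3(BJ)/def2-SVP; the barriers, electronic energies in the gas phase, count from the minimum at the reactant end of the path.

Between M06-2X/def2-TZVP and ωB97M-V/def2-TZVP this step's barrier moves by +1.4 kcal/mol: from 9.1 kcal/mol to 10.5 kcal/mol. Its class, 62 steps computed alike, has a median of +1.8 kcal/mol for that change, with eight of ten from +1.2 kcal/mol to +3.1 kcal/mol: this step lies inside that span. The barrier at ωB97M-V/def2-TZVP of a next step computed alike is estimated by its barrier at M06-2X/def2-TZVP with the class's median added, give or take 1.3 kcal/mol: eight of ten or more of the counted steps lay inside. With nothing added this step's barriers at M06-2X/def2-TZVP and at ωB97M-V/def2-TZVP lie 1.4 kcal/mol apart; with the median added the sum reads 10.9 kcal/mol and misses by 0.4 kcal/mol: within the allowance. This step belongs to the 62 steps counted.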